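In `C[CH:4](C)[C:5](=O)/[CH:3]=[CH:6]/N` the carbonyl carbon C5 carries three neighbours: the carbonyl oxygen, the isopropyl methine C4 with its two methyl groups, and the alkene carbon C3. C3 is doubly bonded to C6, and C6 bears the amino group. In the product `C[CH:4](C)[C@@H:6](N)[CH:3]=[C:5]=O` the isopropyl group stands on C6 beside the amino group, while C5 keeps only its oxygen and C3. Reading the two drawings against each other gives the changes in bonding. C4-C5 breaks. C4-C6 forms. C5-C3 rises to a double bond, so that C5 is now doubly bonded on both sides, and C3-C6 drops to a single bond, which leaves C6 as a stereocentre with four different substituents. The isopropyl carbon thus passes from one end of the three-carbon unit C5, C3, C6 to the other. At the saddle point the reacting atoms C4, C5, C3 and C6 form a ring of four atoms. All of this happens in the same step.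

A carbon-carbon single bond has to be given up while the migrating carbon reaches across to a carbon two positions away. How high is the barrier of such a step? What is the energy of the product relative to the starting enaminone? And how do the two numbers depend on the level at which the energies are evaluated? The convention comes before any number: the level is B3LYP-D3(BJ)/def2-SVP in the gas phase and the energies are given in electronic energy, unless something else is named; a barrier is counted from the minimum at the reactant end of the path. The saddle point and the minima on both sides of it were optimised at that level, and every other level enters as a single point on those geometries.

For the geometry's own level the calculation finds a barrier in electronic energy above the minimum at the reactant end of the path at B3LYP-D3(BJ)/def2-SVP in the gas phase that comes to 72.0 kcal/mol. The step ends with a 17.5 kcal/mol reaction energy in electronic energy between the minima at the two ends of the path at B3LYP-D3(BJ)/def2-SVP in the gas phase. Leaving out the dispersion correction yields a barrier in electronic energy above the minimum at the reactant end of the path at B3LYP/def2-SVP//B3LYP-D3(BJ)/def2-SVP in the gas phase that comes to 73.7 kcal/mol, along with a 19.0 kcal/mol reaction energy in electronic energy between the minima at the two ends of the path at B3LYP/def2-SVP//B3LYP-D3(BJ)/def2-SVP in the gas phase. Stated as a difference, at B3LYP-D3(BJ)/def2-SVP, in electronic energy, the D3(BJ) dispersion term lowers the barrier, counted from the minimum at the reactant end of the path, by 1.7 kcal/mol.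

The next level in the series gives a barrier in electronic energy above the minimum at the reactant end of the path at M06-2X/def2-TZVP//B3LYP-D3(BJ)/def2-SVP in the gas phase that comes to 75.7 kcal/mol. Its companion value is a 14.0 kcal/mol reaction energy in electronic energy between the minima at the two ends of the path at M06-2X/def2-TZVP//B3LYP-D3(BJ)/def2-SVP in the gas phase. Against the starting level, going from B3LYP-D3(BJ)/def2-SVP to M06-2X/def2-TZVP//B3LYP-D3(BJ)/def2-SVP, in electronic energy in the gas phase, raises the barrier, counted from the minimum at the reactant end of the path, by 3.7 kcal/mol.

The remaining level has a barrier in electronic energy above the minimum at the reactant end of the path at ωB97M-V/def2-TZVP//B3LYP-D3(BJ)/def2-SVP in the gas phase that comes to 75.4 kcal/mol. Between the end points it finds a 14.1 kcal/mol reaction energy in electronic energy between the minima at the two ends of the path at ωB97M-V/def2-TZVP//B3LYP-D3(BJ)/def2-SVP in the gas phase. Here going from B3LYP-D3(BJ)/def2-SVP to ωB97M-V/def2-TZVP//B3LYP-D3(BJ)/def2-SVP, in electronic energy in the gas phase, raises the barrier, counted from the minimum at the reactant end of the path, by 3.3 kcal/mol.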